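The bonds that have to be made and broken can be read from `COC(=O)[C:3](C#N)=[N+:5]=[N-:8].[CH2:1]=[S:2]>>COC(=O)[C@:3]1(C#N)[N:5]=[N:8][CH2:1][S:2]1`. Two bonds form, C3-S2 and N8-C1. Nothing is broken outright in the drawing, yet C3-N5 and S2-C1 each drop to a single bond. C3 carries the ester group and the cyano group, C1 is a methylene end, and a ring of five atoms closes through C3, N5, N8, C1 and S2. The step drawn here, read from left to right, is a 1,3-dipolar cycloaddition of a diazo compound to a thiocarbonyl group.

What has to be known before anyone quotes the barrier of this step? Which kind of energy is meant? Does the height stay put when that kind changes, and does it stay put when the level changes?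

Every figure needs its terms stated: what follows is electronic energy at ωB97M-V/def2-TZVP on geometries from B3LYP-D3(BJ)/def2-SVP in the gas phase, with each barrier counted from the separated molecules, wherever nothing else is named. On that footing the step has a barrier that comes to 9.4 kcal/mol above the separated molecules, in electronic energy at ωB97M-V/def2-TZVP//B3LYP-D3(BJ)/def2-SVP in the gas phase. A sceptic asks next what this bare figure leaves out. Its first correction concerns the vibrations, and the calculation reports a barrier that comes to 11.0 kcal/mol above the separated molecules, in electronic energy with zero-point energy at ωB97M-V/def2-TZVP//B3LYP-D3(BJ)/def2-SVP in the gas phase. Enthalpy is the next kind to check, and here the step shows a barrier that comes to 10.2 kcal/mol above the separated molecules, in enthalpy at ωB97M-V/def2-TZVP//B3LYP-D3(BJ)/def2-SVP in the gas phase. Free energy has to be asked about separately, and the computed value is a barrier that comes to 22.6 kcal/mol above the separated molecules, in free energy (harmonic, 1 atm) at ωB97M-V/def2-TZVP//B3LYP-D3(BJ)/def2-SVP in the gas phase.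

That figure treats every vibration as harmonic, the soft ones included. What happens when the soft ones are handled differently? The treatment of low modes after Grimme gives each vibration an entropy between that of a harmonic oscillator and that of a free rotor, nearer the rotor the softer the vibration, while zero-point energy and enthalpy stay harmonic. With that treatment the step has a barrier that comes to 23.1 kcal/mol above the separated molecules, in free energy (low modes after Grimme, 1 atm) at ωB97M-V/def2-TZVP//B3LYP-D3(BJ)/def2-SVP in the gas phase.

The standard state is still open. Under the other standard state, the harmonic treatment yields a barrier that comes to 20.7 kcal/mol above the separated molecules, in free energy (harmonic, 1 M) at ωB97M-V/def2-TZVP//B3LYP-D3(BJ)/def2-SVP in the gas phase. The low-mode treatment there yields a barrier that comes to 21.2 kcal/mol above the separated molecules, in free energy (low modes after Grimme, 1 M) at ωB97M-V/def2-TZVP//B3LYP-D3(BJ)/def2-SVP in the gas phase.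

All of this rests on one electronic method, so what do other methods make of the same structures? One set of structures, the saddle point and the minima on both sides as optimised at B3LYP-D3(BJ)/def2-SVP, gives a barrier in electronic energy above the separated molecules in the gas phase of 4.7 kcal/mol at B3LYP-D3(BJ)/def2-SVP, 8.5 kcal/mol at M06-2X/6-311+G(d,p), 7.5 kcal/mol at M06-2X/6-31G(d), 5.6 kcal/mol at PBE0-D3(BJ)/def2-TZVP and 9.4 kcal/mol at ωB97M-V/def2-TZVP. Each shift still needs stating against the level of the geometries themselves. Taken in turn, from B3LYP-D3(BJ)/def2-SVP to M06-2X/6-311+G(d,p)//B3LYP-D3(BJ)/def2-SVP the barrier, counted from the separated molecules, rises by 3.8 kcal/mol; both barriers are in electronic energy in the gas phase. Likewise, from B3LYP-D3(BJ)/def2-SVP to M06-2X/6-31G(d)//B3LYP-D3(BJ)/def2-SVP the barrier, counted from the separated molecules, rises by 2.8 kcal/mol; both barriers are in electronic energy in the gas phase. Last in this comparison, from B3LYP-D3(BJ)/def2-SVP to PBE0-D3(BJ)/def2-TZVP//B3LYP-D3(BJ)/def2-SVP the barrier, counted from the separated molecules, moves by 0.9 kcal/mol: the two values count as about the same; both barriers are in electronic energy in the gas phase.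

Where does the step lead? The path shows a reaction energy that comes to -14.9 kcal/mol between the minima at the two ends of the path, in electronic energy at B3LYP-D3(BJ)/def2-SVP in the gas phase. The step has a reaction energy that comes to -22.4 kcal/mol between the minima at the two ends of the path, in electronic energy at ωB97M-V/def2-TZVP//B3LYP-D3(BJ)/def2-SVP in the gas phase.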